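`C/[CH:4]=[CH:12]\N` and `N=[C:10]=[O:9]` go into the first reaction, `[CH-:8]=[NH2+:5]` and `NOC[CH3:11]` into the second reaction.

Take the first reaction. One partner is an enamine of three carbons. A methyl group sits on C4, an amino group on C12, and the two groups are drawn cis across the double bond between C4 and C12. The other partner is isocyanic acid. C10 stands in its middle, doubly bonded to O9 on one side and to a nitrogen with one hydrogen on the other. The product is `[H]/N=[C:10]1\[O:9][CH:12](N)[CH:4]1C`. C4-C10 forms and C12-O9 forms, which makes two new bonds. C12-C4 drops to a single bond, and C10-O9 drops to a single bond too. What comes out is a ring of four atoms, three carbons and one oxygen: an oxetane. The carbon-nitrogen double bond of the isocyanic acid is kept and now hangs outside the ring on C10, an imine. C12 keeps its amino group and C4 its methyl group. Every hydrogen stays on the atom where it was drawn at the start.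

Now the second reaction. One partner has just two heavy atoms. C8 carries one hydrogen and a formal negative charge, and it is doubly bonded to N5, which carries two hydrogens and a formal positive charge. The other partner is an ethyl group on oxygen, and that oxygen bears an amino group. C11 is the methyl carbon at the free end of the ethyl group, and H11 is one of its three hydrogens. The product is `NOC[CH2:11][CH2:8][NH2:5]`. C11-H11 breaks, C8-H11 forms and C8-C11 forms, so C8 ends up sitting between the carbon and the hydrogen that were joined at the start: an insertion. C8-N5 drops to a single bond, and both formal charges are gone in the product. What comes out is an open chain of three carbons, with a plain amino group at one end and the oxygen with its amino group at the other.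

Read off the drawings, the two reactions have a good deal in common. Each joins two molecules into one, each makes two new bonds, and each partner set holds nitrogen and oxygen beside carbon. There is also plenty that sets them apart. The ring closure makes a ring, while the insertion makes a chain. The ring closure has two double bonds that become single and nothing drawn as breaking, while the insertion has one double bond that becomes single and one bond that breaks. Formal charges appear in the starting material of the insertion alone. A count of the bonds to hydrogen gives seven in the enamine and one in isocyanic acid, eight for that pair. The charged fragment has three and the ethyl compound seven, ten for that pair. Set side by side, in the second reaction a hydrogen is among the atoms whose bonds form or break, in the first reaction none is; both start from two molecules and end as one.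

Each barrier is counted from the separated molecules; all stand at ωB97M-V/def2-TZVP on geometries from B3LYP-D3(BJ)/def2-SVP in the gas phase. Zero-point and thermal terms come from a frequency calculation at B3LYP-D3(BJ)/def2-SVP, at 298.15 K. The barrier of the first reaction, kind by kind, in kcal/mol: 24.4 (electronic energy), 27.3 (with zero-point energy), 26.0 (enthalpy), 38.8 (free energy, harmonic, 1 atm), 37.3 (free energy, low modes after Grimme, 1 M). The second reaction's barrier in kcal/mol: electronic energy 26.7; with zero-point energy 26.2; enthalpy 25.5; free energy (harmonic, 1 atm) 37.0; free energy (low modes after Grimme, 1 M) 35.4. From 1 atm to 1 M both free-energy barriers fall by 1.9 kcal/mol at 298.15 K (RT ln 24.46): in each reaction two molecules become one saddle point. The low modes' treatment after Grimme moves the first reaction's barrier by +0.4 and the second's by +0.3 kcal/mol in the last step, apart from the standard state.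

Between the ring closure and the insertion, in electronic energy the second reaction's barrier is the higher by 2.3 kcal/mol; in free energy (low modes after Grimme, 1 M) the first reaction's is, by 1.9 kcal/mol: the order has turned round. Placed among other closures of a ring of four atoms, +2.9 kcal/mol is the first reaction's zero-point step; the 346 reactions from two molecules with no hydrogen among the atoms whose bonds form or break, whose changing bonds close a ring of four, have a median of +1.3, with the first tenth at +0.5 and the last at +2.3 kcal/mol: it lies above the last. Held against other cases where a hydrogen moves from carbon to carbon, -0.5 kcal/mol is the second reaction's zero-point step; the 275 reactions from two molecules, where a hydrogen goes from carbon to carbon, have a median of -0.4, with the first tenth at -1.3 and the last at +0.4 kcal/mol: it lies between the two tenths. In the calculation, adding zero-point energy moves the second reaction's barrier by -0.5 and the first reaction's by +2.9 kcal/mol: the second reaction's step is the lower by 3.4 kcal/mol. C11-H11 breaks in the insertion, while every bond to hydrogen of the ring closure is kept where it was drawn; the first reaction has eight modes above 2,500 cm-1 in the two separate molecules and eight at the saddle point; the second has ten and nine; in both the first count equals the number of bonds to hydrogen atoms. Split the same way for both pairs of molecules, the modes above 2,500 cm-1 move the first reaction's barrier by -0.2 and the second's by -3.8 kcal/mol: the second reaction's part is the lower by 3.6 kcal/mol; all other modes together move the first's by +3.1 and the second's by +3.3 kcal/mol. Across pairs built like the ring closure and the insertion, the zero-point step is the lower where a hydrogen is among the atoms whose bonds form or break, as in 72 of 100 pairs of this kind.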